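Let us begin where the path begins, at the reactant minimum, with every bond still as drawn. You have `N[C:5](N[CH:7](O)[CH:2]=O)=[O:1]` in front of you. Trace the chain with me. C5 is the carbon of the urea group; it carries the double bond to O1, an amino group, and a nitrogen that links it to C7. C7 bears a hydroxyl group and the aldehyde carbon C2. Now look at the product, `N[C:5]1([O:1][CH:2]=O)N[CH:7]1O`. What is new there? A ring of three atoms, made of C5, the linking nitrogen and C7, and a formate ester hanging from C5 through O1.

So you can read the bond changes straight off the two drawings. C7-C5 forms and closes the small ring. C2-O1 forms and hands the formyl group to the oxygen. C7-C2 breaks. C5-O1 drops to a single bond. Which atoms take part at the saddle point? C5, O1, C2 and C7, a ring of four reacting atoms: the formyl carbon moves from C7 to O1 while C7 turns to C5.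

That leaves you with three questions. Where on the path does the transition state lie? Do the two new bonds change side by side, or one and then the other? And how high is the climb?

Two conventions, then we walk. For the energies, what follows is electronic energy at B3LYP-D3(BJ)/def2-SVP in the gas phase wherever nothing else is named, with each barrier counted from the minimum at the reactant end of the path. For the bonding, charges are IAO charges and bond orders are Wiberg bond orders in the IAO basis.

Start at the opening of the stretch and look at the three distances around the formyl carbon and C7. In the calculation, at 1% of the stretch of the path in which the bonds change the electronic energy at B3LYP-D3(BJ)/def2-SVP in the gas phase is 32.9 kcal/mol above the minimum at the reactant end of the path, with C7-C5 at 2.18 Å (bond order 0.02), C2-O1 at 2.08 Å (0.15), C7-C2 at 1.63 Å (0.89).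

What do you watch next? Keep your eye on C2: it is held by C7 on one side and faces O1 on the other. Keep your other eye on the gap between C7 and C5, which has to close if the small ring is to exist. Go on to the top of the profile and read the same three bonds again. Where is that top? The computed path has it that the transition state lies at 64% of the stretch of the path in which the bonds change. There, at 64% of the stretch of the path in which the bonds change the electronic energy at B3LYP-D3(BJ)/def2-SVP in the gas phase is 81.4 kcal/mol above the minimum at the reactant end of the path, with C7-C5 at 1.85 Å (bond order 0.40), C2-O1 at 1.47 Å (0.78), C7-C2 at 2.22 Å (0.27).

Now the question of sequence for the two new bonds. Do they move side by side? The bond orders followed from one end to the other settle it: along the path C2-O1 changes before C7-C5.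

That leaves the height. How much does this four-atom shuffle cost? The path's own answer is a barrier of 81.4 kcal/mol in electronic energy above the minimum at the reactant end of the path at B3LYP-D3(BJ)/def2-SVP in the gas phase. A single-point energy on the same geometries yields a barrier of 80.0 kcal/mol in electronic energy above the minimum at the reactant end of the path at ωB97M-V/def2-TZVP//B3LYP-D3(BJ)/def2-SVP in the gas phase.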